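At the reactant end of the path stands `C/[C:9](C[C:2](=O)[NH2:4])=[N:5]\O`, an open chain. The primary amide carbon C2 carries the amino nitrogen N4 and is linked through one methylene group to C9. C9 bears a methyl group and is doubly bonded to N5, the nitrogen that holds the hydroxyl group. The product is `C[C@@:9]1([NH2:4])C[C:2](=O)[N:5]1O`, a ring of four atoms made up of C9, the methylene carbon, C2 and N5. In it N4 sits on C9 as a free amino group, and the carbonyl carbon C2 is bonded to N5.

Setting the two drawings side by side gives the bonds that change. C9-N4 forms. C2-N5 forms. C2-N4 breaks. The double bond C9-N5 drops to a single bond. The amino group thus passes from C2 to C9 while N5 takes its place on C2, and the four reacting atoms C2, N4, C9 and N5 make up a ring of four atoms at the transition state.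

Three questions remain open once the drawings have been read. Where along the path does the transition state lie? Do the two new bonds close together or one after the other? How high is the barrier?

Two conventions are needed for following the path: bond orders are Wiberg bond orders in the IAO basis, and the level is B3LYP-D3(BJ)/def2-SVP in the gas phase and the energies are given in electronic energy, unless something else is named; a barrier is counted from the minimum at the reactant end of the path.

The thing to look at on the way up is how N4 stands between its old partner C2 and its new partner C9, and what distance separates C2 from N5. In the computed path, 26% into the stretch of the path in which the bonds change, the electronic energy at B3LYP-D3(BJ)/def2-SVP in the gas phase stands at 45.8 kcal/mol above the minimum at the reactant end of the path; C9-N4 is 2.21 Å long (bond order 0.09), C2-N5 is 2.37 Å long (0.07), C2-N4 is 1.47 Å long (0.95).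

The next thing to locate is the top of the path. According to the calculation, the transition state lies at 51% of the stretch of the path in which the bonds change. At that point, C9-N4 is further along than C2-N5 at the transition state.

As for the sequence of the two new bonds over the whole path, along the path C2-N5 lags behind C9-N4. Each has its own midpoint: C9-N4 reaches half of its change at 41% of the stretch of the path in which the bonds change, while C2-N5 reaches half of its change at 66% of that stretch.

The height of the top comes out as a barrier of 75.1 kcal/mol in electronic energy above the minimum at the reactant end of the path at B3LYP-D3(BJ)/def2-SVP in the gas phase. A single-point energy on the same geometries gives a barrier of 73.9 kcal/mol in electronic energy above the minimum at the reactant end of the path at ωB97M-V/def2-TZVP//B3LYP-D3(BJ)/def2-SVP in the gas phase.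

What remains is the product end, where the matter of interest is whether the four-membered ring has closed and how N4 now stands to C2. There, 99% into the stretch of the path in which the bonds change, the electronic energy at B3LYP-D3(BJ)/def2-SVP in the gas phase stands at 35.3 kcal/mol above the minimum at the reactant end of the path; C9-N4 is 1.47 Å long (bond order 0.99), C2-N5 is 1.47 Å long (0.98), C2-N4 is 2.46 Å long (0.02).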